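`Clc1cccc([C:2]#[CH:5])c1.C[BH:7]C`

Notes on one saddle point and the several numbers that all get called its barrier. Structures come first. On one side stands a terminal alkyne: C5 carries the terminal hydrogen, and C2 carries a phenyl ring with a chlorine in the meta position. On the other side stands boron, B7, with two methyl groups and one hydrogen, H7. The reaction as drawn: `Clc1cccc([C:2]#[CH:5])c1.C[BH:7]C>>C[B:7](C)[C:2](c1cccc(Cl)c1)=[CH2:5]`.

The step drawn here, read from left to right, is a hydroboration of an alkyne by a free monomeric borane, boron and hydrogen adding to one side over four centres.

Reading across the arrow, C2-B7 forms, C5-H7 forms and B7-H7 breaks. So boron ends up on the carbon that bears the ring, and H7 ends up on the terminal carbon. C2-C5 is drawn triple on the left and double on the right.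

What is open? How high does the saddle point stand? From which zero is that height counted? And how far does the number move when the structures stay put and the level changes?

Unless something else is named, an energy here is an electronic energy at ωB97M-V/def2-TZVP on geometries from B3LYP-D3(BJ)/def2-SVP in the gas phase and a barrier is counted from the separated molecules. With that convention settled, the calculation gives a barrier that comes to 3.5 kcal/mol above the separated molecules, in electronic energy at ωB97M-V/def2-TZVP//B3LYP-D3(BJ)/def2-SVP in the gas phase.

The separated molecules are one zero. A second one lies where the two partners meet, and the same saddle point has a barrier that comes to 8.3 kcal/mol above the complex of the two partners, in electronic energy at ωB97M-V/def2-TZVP//B3LYP-D3(BJ)/def2-SVP in the gas phase.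

How wide is the gap between the two zeros at the level of the geometries? Counted from the complex of the two partners the barrier in electronic energy at B3LYP-D3(BJ)/def2-SVP in the gas phase is 5.7 kcal/mol higher than counted from the separated molecules. One caution: in a basis of this size each partner borrows the other's basis functions once the two are close, which lowers the complex and the transition state by a few kcal/mol against the separated molecules (basis-set superposition).

Next, the structures stay put and the level alone changes. One set of structures, the saddle point and the minima on both sides as optimised at B3LYP-D3(BJ)/def2-SVP, gives a barrier in electronic energy above the separated molecules in the gas phase of 2.2 kcal/mol at B3LYP-D3(BJ)/def2-SVP, 6.3 kcal/mol at B3LYP-D3(BJ)/def2-TZVP, 3.7 kcal/mol at M06-2X/6-311+G(d,p) and 3.5 kcal/mol at ωB97M-V/def2-TZVP.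

Now the same comparison as shifts, one level at a time. Going from B3LYP-D3(BJ)/def2-SVP to B3LYP-D3(BJ)/def2-TZVP//B3LYP-D3(BJ)/def2-SVP, in electronic energy in the gas phase, raises the barrier, counted from the separated molecules, by 4.1 kcal/mol. Likewise, going from B3LYP-D3(BJ)/def2-SVP to M06-2X/6-311+G(d,p)//B3LYP-D3(BJ)/def2-SVP, in electronic energy in the gas phase, raises the barrier, counted from the separated molecules, by 1.5 kcal/mol.

Where does the step lead? The product `[CH2:5]=[C:2]([B:7](C)C)c1cccc(Cl)c1` has boron and the ring on C2, and C5 is a methylene end with the former H7 as one of its hydrogens. The step has a -45.5 kcal/mol reaction energy between the minima at the two ends of the path, in electronic energy at B3LYP-D3(BJ)/def2-SVP in the gas phase. The path shows a -44.2 kcal/mol reaction energy between the minima at the two ends of the path, in electronic energy at ωB97M-V/def2-TZVP//B3LYP-D3(BJ)/def2-SVP in the gas phase.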